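The diazo compound `CC(=O)[CH:9]=[N+:5]=[N-:8]` carries an acetyl group on C9, and C9 also holds one hydrogen. A double bond joins C9 to N5, N5 bears the formal positive charge, and the formal negative charge stands on N8 at the end of the chain. The alkene `C[C:4](C1CCC1)=[CH2:2]` has two different ends. C4 holds a methyl group and a cyclobutyl ring of four carbons, while C2 is a methylene end with two hydrogens and no other group.

The reaction as drawn is `CC(=O)[CH:9]=[N+:5]=[N-:8].C[C:4](C1CCC1)=[CH2:2]>>CC(=O)[C@@H:9]1[N:5]=[N:8][C@@:4](C)(C2CCC2)[CH2:2]1`. Two bonds form, C9-C2 and N8-C4, and a ring of five atoms closes: C9, N5, N8, C4 and C2. C2-C4 drops to a single bond, and so does C9-N5. In the product the acetyl group stays on C9, the methyl group and the cyclobutyl ring stay on C4, and C2 stands as the ring methylene between C9 and C4. The step drawn here, read from left to right, is a 1,3-dipolar cycloaddition of a diazo compound to an alkene.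

Unless the sentence names something else, read every energy as electronic energy at B3LYP-D3(BJ)/def2-SVP in the gas phase and every barrier as measured from the complex of the two partners. By bond order is meant the Wiberg bond order in the IAO basis, by charge the IAO charge. What do C9-C2 and N8-C4 measure at a point on the climb, and what is the energy there? Once 23% of the stretch of the path in which the bonds change lies behind, the electronic energy at B3LYP-D3(BJ)/def2-SVP in the gas phase has come to 18.6 kcal/mol above the complex of the two partners; C9-C2 measures 2.40 Å (bond order 0.18), N8-C4 measures 2.36 Å (0.16).

How high is the barrier of this step? The calculation gives a barrier that comes to 21.2 kcal/mol above the complex of the two partners, in electronic energy at B3LYP-D3(BJ)/def2-SVP in the gas phase. Beside it stands a barrier that comes to 23.9 kcal/mol above the complex of the two partners, in electronic energy at ωB97M-V/def2-TZVP//B3LYP-D3(BJ)/def2-SVP in the gas phase.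

Where on the path does the transition state lie? The transition state lies at 39% of the stretch of the path in which the bonds change.

How far have the two forming bonds changed at the transition state? The two forming bonds have made 35% of their change in bond order at the transition state, on average: by that measure (under 40% early, over 60% late) it is early; where it lies on the way, in per cent of the stretch, is another measure. The path has a single stage.

On the other side of the transition state, what do C9-C2 and N8-C4 measure, and where does the energy stand? Once 49% of the stretch of the path in which the bonds change lies behind, the electronic energy at B3LYP-D3(BJ)/def2-SVP in the gas phase has come to 19.7 kcal/mol above the complex of the two partners; C9-C2 measures 2.10 Å (bond order 0.52), N8-C4 measures 2.13 Å (0.44). From the point at 49% of that stretch the energy has 40.1 kcal/mol yet to fall to the minimum at the product end of the path. The step has a reaction energy that comes to -20.4 kcal/mol between the minima at the two ends of the path, in electronic energy at B3LYP-D3(BJ)/def2-SVP in the gas phase. This step's reaction energy is better taken from ωB97M-V/def2-TZVP, which on the same geometries gives -28.8 kcal/mol.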